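Student: What barrier does this step have in two kinds of calculation, and what allowance does a next step of its kind need?

Tutor: Start with the groups on the reacting atoms in the reaction as drawn, `C=[CH:1]O.[H]/N=[CH:9]\[NH2:2]>>N=[CH2:9].C=[C:1](O)[NH2:2]`. In this step a carbon-hydrogen bond forms, a carbon-nitrogen bond forms, a carbon-hydrogen bond breaks and a carbon-nitrogen bond breaks; the steps of its class, steps that start from two molecules, taken from a public data set and computed anew, all share this pattern of bonds between the same elements. Of a structure only the changing bonds, and which of them have an atom in common, decide on membership; 9 non-hydrogen atoms is the largest member's size. The two reactants are neutral molecules. One is ethenol: its reacting carbon, C1, carries a hydroxyl group and the hydrogen H1, and it is joined by a double bond to a methylene end. The other is formamidine. Its carbon, C9, carries a hydrogen of its own, a double bond to an imine nitrogen that bears one hydrogen, and a single bond to N2, the nitrogen of an amino group. The reacting atoms are therefore C1, H1, C9 and N2. On the ethenol side, C1-H1 breaks and N2-C1 forms. On the formamidine side, N2-C9 breaks and C9-H1 forms. At the saddle point these reacting atoms form a ring of four atoms. The products are methanimine, whose carbon C9 now bears the former H1 beside its own hydrogen, and an aminoethenol, whose carbon C1 now bears the amino group beside the hydroxyl group. On geometries from B3LYP-D3(BJ)/def2-SVP throughout: electronic energies in the gas phase, with barriers from the separated molecules. +5.9 kcal/mol: by so much this step's barrier moves from B3LYP-D3(BJ)/def2-SVP, 83.3 kcal/mol, to ωB97M-V/def2-TZVP, 89.2 kcal/mol. Among the 60 steps of its class computed alike the median move is +6.6 kcal/mol; between +4.9 kcal/mol and +11.8 kcal/mol lie eight of ten: this step lies inside that span. The barrier at ωB97M-V/def2-TZVP of a next step computed alike is estimated by its barrier at B3LYP-D3(BJ)/def2-SVP with the class's median added, give or take 5.2 kcal/mol: of the steps counted, eight of ten or more bear that out. Left as it stands, this step's 83.3 kcal/mol at B3LYP-D3(BJ)/def2-SVP lies 5.9 kcal/mol from its barrier at ωB97M-V/def2-TZVP; the sum with the median, 89.9 kcal/mol, is 0.7 kcal/mol off, within the allowance. The 60 steps counted include this step.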